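`[C-:5]#[O+:4].[H]/N=[CH:3]/[NH:7]C`

C3 bears one hydrogen, a doubly bonded nitrogen that carries its own hydrogen, and N7; N7 in turn bears one hydrogen and a methyl group, and the partner is carbon monoxide, with C5 triple-bonded to O4: `[C-:5]#[O+:4].[H]/N=[CH:3]/[NH:7]C>>[H]/N=[CH:3]/[C:5](=[O:4])[NH:7]C`. A carbon-carbon bond forms, a carbon-nitrogen bond forms, a carbon-nitrogen bond breaks and a carbon-oxygen triple bond becomes a double bond: this pattern the step shares with the other members of its class, steps that start from two molecules, all from a public data set, all recomputed alike. In the steps of one class the same bonds change and the same ones share an atom; the members have at most 10 non-hydrogen atoms. Carbon monoxide is a bare two-atom partner, drawn with a formal negative charge on C5 and a formal positive charge on O4. The other molecule is a methyl-substituted formamidine, with two nitrogens on C3, and neither C3 nor N7 carries a formal charge in the drawing. The change happens at C3 and N7: N7-C3 breaks, C5-C3 forms and N7-C5 forms, which places C5 between two atoms that start out bonded to each other. In the same step, C5-O4 drops to a double bond. At the saddle point C3, C5 and N7 form a three-membered ring, and O4 lies outside it. What is new in the product is an amide carbonyl: C5 bears O4, N7 and C3, with no formal charge on C5 or O4, and C3 now holds C5 where it held N7. Counted from the separated molecules: electronic energies, gas phase, geometries from B3LYP-D3(BJ)/def2-SVP throughout. The barrier of this step: 75.2 kcal/mol at M06-2X/def2-TZVP; 76.6 kcal/mol at ωB97M-V/def2-TZVP; the move, +1.4 kcal/mol. The 68 steps of its class computed alike show +0.5 kcal/mol in the median for that change, eight of ten between -0.4 kcal/mol and +1.3 kcal/mol: this step lies over the upper end of that span. From M06-2X/def2-TZVP to ωB97M-V/def2-TZVP the class hardly moves in the median, by +0.5 kcal/mol; a next step of this class computed alike is best given the allowance: 0.9 kcal/mol around its barrier at M06-2X/def2-TZVP with the median added, which held for eight of ten or more of the counted steps. Left as it stands, this step's 75.2 kcal/mol at M06-2X/def2-TZVP lies 1.4 kcal/mol from its barrier at ωB97M-V/def2-TZVP; the sum with the median, 75.7 kcal/mol, is 0.9 kcal/mol off, within the allowance; that allowance is the span's longer side from the median: a step can lie beyond the end nearer the median and within the allowance. This step is one of the 68 steps counted.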